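Which bonds have to be made and broken in `CC(=O)[N-:4][N+:6](C)=[CH2:7].C/[CH:2]=[CH:5]\C=O>>CC(=O)[N:4]1[N:6](C)[CH2:7][C@@H:2](C)[C@H:5]1C=O`? C7-C2 and N4-C5 are the two new bonds. Each joins one molecule to the other, so a ring closes through N4, N6, C7, C2 and C5. C7-N6 drops to a single bond, and C2-C5 drops to a single bond.

What do the two molecules bring to these bonds? N4 carries the formal negative charge and the acetyl group. N6 carries the formal positive charge and a methyl group, and it is double-bonded to C7, a methylene end. In the other molecule, C2 bears a methyl group, C5 bears a formyl group, and a double bond joins the two. As drawn, from left to right, this step is a 1,3-dipolar cycloaddition of an azomethine imine to an alkene.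

Where was the saddle point found? Its structure and the minima on both sides were optimised at B3LYP-D3(BJ)/def2-SVP, and the optimised saddle point is exo, with the formyl group s-cis to the reacting C2-C5 double bond. Every other level here is a single point on those same structures.

That leaves questions open. What happens to the barrier when those structures go to B3LYP-D3(BJ)/def2-TZVP? What happens at M06-2X/6-311+G(d,p), and at ωB97X-D/6-311+G(d,p)? How high is the barrier at each of them?

How large is each shift? What follows is electronic energy at B3LYP-D3(BJ)/def2-SVP in the gas phase, with each barrier counted from the separated molecules, wherever nothing else is named. The name of the first of these levels differs from the geometry's own in its basis set alone. In electronic energy in the gas phase, the change from B3LYP-D3(BJ)/def2-SVP to B3LYP-D3(BJ)/def2-TZVP//B3LYP-D3(BJ)/def2-SVP raises the barrier, counted from the separated molecules, by 4.0 kcal/mol. The next two names differ from it in functional and in basis set. In electronic energy in the gas phase, the change from B3LYP-D3(BJ)/def2-SVP to M06-2X/6-311+G(d,p)//B3LYP-D3(BJ)/def2-SVP raises the barrier, counted from the separated molecules, by 4.2 kcal/mol. For the last of the three, in electronic energy in the gas phase, the change from B3LYP-D3(BJ)/def2-SVP to ωB97X-D/6-311+G(d,p)//B3LYP-D3(BJ)/def2-SVP raises the barrier, counted from the separated molecules, by 4.9 kcal/mol.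

What are the barriers themselves? The geometry's own level yields a 4.2 kcal/mol barrier in electronic energy above the separated molecules at B3LYP-D3(BJ)/def2-SVP in the gas phase. The first single point gives the saddle point an 8.2 kcal/mol barrier in electronic energy above the separated molecules at B3LYP-D3(BJ)/def2-TZVP//B3LYP-D3(BJ)/def2-SVP in the gas phase. Next in the same order comes an 8.4 kcal/mol barrier in electronic energy above the separated molecules at M06-2X/6-311+G(d,p)//B3LYP-D3(BJ)/def2-SVP in the gas phase. The last of the three has a 9.1 kcal/mol barrier in electronic energy above the separated molecules at ωB97X-D/6-311+G(d,p)//B3LYP-D3(BJ)/def2-SVP in the gas phase.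

What remains is the energy of the whole step, from the two separate molecules to the ring, taken in the same order. The geometry's own level assigns the step a reaction energy of -42.8 kcal/mol in electronic energy between the separate, relaxed molecules of the two sides at B3LYP-D3(BJ)/def2-SVP in the gas phase. The first single point assigns it a reaction energy of -35.2 kcal/mol in electronic energy between the separate, relaxed molecules of the two sides at B3LYP-D3(BJ)/def2-TZVP//B3LYP-D3(BJ)/def2-SVP in the gas phase. Next comes a reaction energy of -46.6 kcal/mol in electronic energy between the separate, relaxed molecules of the two sides at M06-2X/6-311+G(d,p)//B3LYP-D3(BJ)/def2-SVP in the gas phase. The last of the three closes with a reaction energy of -46.3 kcal/mol in electronic energy between the separate, relaxed molecules of the two sides at ωB97X-D/6-311+G(d,p)//B3LYP-D3(BJ)/def2-SVP in the gas phase.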